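How do I read this step from its drawing, and what becomes of its energy from one side to the other?

Begin at the reacting atoms of `Br/[CH:6]=[CH:1]/[CH:8]=[CH2:4].O=C/[CH:2]=[CH:3]/C(F)(F)F>>O=C[C@@H:2]1[CH2:4][CH:8]=[CH:1][C@@H:6](Br)[C@H:3]1C(F)(F)F`: a bromine atom stands on C6, a formyl group on C2 and a trifluoromethyl group on C3, and C4 is a methylene end. As drawn, from left to right, this step is a Diels-Alder reaction.

The left side holds two molecules. The diene `[CH2:4]=[CH:8]/[CH:1]=[CH:6]/Br` is an open chain of four carbons in the sequence C6, C1, C8, C4, with the double bonds C1-C6 and C4-C8 drawn at its two ends and its bromine trans to C8 across C1-C6. The dienophile `O=C/[CH:2]=[CH:3]/C(F)(F)F` is an aldehyde with the double bond C2-C3, and its formyl and trifluoromethyl groups stand trans across that bond. The right side holds one molecule, `O=C[C@@H:2]1[CH2:4][CH:8]=[CH:1][C@@H:6](Br)[C@H:3]1C(F)(F)F`, with a ring of six carbons. Two bonds form, C4-C2 and C6-C3, and they join the two ends of the chain to the two alkene carbons of the aldehyde. Nothing in the drawing breaks outright. C2-C3, C4-C8 and C1-C6 each drop to a single bond. C8-C1 rises to a double bond, the one double bond of the ring. The ring carbons C2, C3 and C6 are stereocentres in the product, each with its configuration written in the structure.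

In this class two molecules become one; a single level serves throughout, B3LYP-D3(BJ)/def2-SVP in the gas phase, for geometries and harmonic frequencies too; a reaction energy here is the product side's energy less the reactant side's, taken between the separate, relaxed molecules of the two sides; each species counts as an ideal gas at 1 atm, 298.15 K. In electronic energy the reaction energy is -47.6 kcal/mol, in free energy -27.5 kcal/mol: this step's correction comes to +20.1 kcal/mol. +16.2 kcal/mol is the entropy term by itself: two freely moving molecules have become one, which trades translation and rotation for vibration; beside the entropy term stands +3.9 kcal/mol of zero-point energy and thermal enthalpy. Whatever the class, over 22,021 computed steps in which two molecules become one, the largest with 28 non-hydrogen atoms, around a median of +18.1 kcal/mol, four in five of the corrections lie from +16.1 kcal/mol to +19.7 kcal/mol; without a class to go by, the estimate is the electronic reaction energy plus 18.1 kcal/mol, give or take 2.0 kcal/mol. The margin is too narrow for some kinds of joining, though, whose correction is only about 15 kcal/mol. For the 4,078 steps counted in this class alone the correction has a median of +18.9 kcal/mol and spans +17.3 kcal/mol to +19.7 kcal/mol in four cases of five; this step lies over that range. To estimate the reaction energy in free energy of a further step of this class, add 18.9 kcal/mol to its electronic reaction energy and allow 1.6 kcal/mol, that range's farthest reach from its median; such a margin covers the correction alone and says nothing of how accurate either reaction energy is. For this step the count of molecules alone leads to -29.5 kcal/mol, the calculation to -27.5 kcal/mol: a gap of 2.0 kcal/mol, inside the count's margin of 2.0 kcal/mol. By the class's median, -47.6 kcal/mol plus 18.9 kcal/mol, the estimate for this step is -28.7 kcal/mol: a gap of 1.2 kcal/mol to the computed -27.5 kcal/mol, inside the class's margin of 1.6 kcal/mol; here the class's rule comes nearer; a step beyond the end of the class's range that lies nearer the median can still lie inside the class's margin, which is that range's longer side.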